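Exam question: which bonds change in the step `CN(C)C(=O)[CH:8]=[N+:3]=[N-:6].c1coc(C[C:1]#[CH:4])n1>>CN(C)C(=O)[C@@H:8]1[N:3]=[N:6][C:1](Cc2ncco2)=[CH:4]1`, how far have they come at the transition state, and how high is its barrier?

The ring in which the bonds change has five atoms: C8, N3, N6, C1 and C4. As drawn, from left to right, this step is a 1,3-dipolar cycloaddition of a diazo compound to an alkyne. Partner A is `CN(C)C(=O)[CH:8]=[N+:3]=[N-:6]`, which bears N3, N6 and C8, and partner B is `[CH:4]#[C:1]Cc1ncco1`, which bears C1 and C4. Two bonds form, C8-C4 and N6-C1. C8-N3 drops to a single bond. C4-C1, drawn triple in partner B, is drawn double in the product. N3-N6 is drawn double on both sides. C8 carries the dimethylamide group, C4 a hydrogen, and C1 a methylene group joined to the oxazole ring.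

How long are the forming bonds at the transition state, and how far has each come? By bond order is meant the Wiberg bond order in the IAO basis, by charge the IAO charge, at B3LYP-D3(BJ)/def2-SVP. The optimised structure has lengths of 2.20 Å for C8-C4 and 2.29 Å for N6-C1 at the transition state, and the product end of the path has a C8-C4 distance of 1.49 Å at the product end of the path and an N6-C1 distance of 1.43 Å. C8-C4 stands at 31% of its change in bond order at the transition state, and N6-C1 stands at 24% of its change in bond order. The ring's other three bonds carry a bond order of 1.27 for C8-N3, a bond order of 2.55 for C4-C1 and a bond order of 2.27 for N3-N6. Where does this point lie between reactant and product? The transition state is early, and along the path the bonds change in one stage.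

How high is the climb to it? Unless something else is named, barriers are counted from the separated molecules and given in electronic energy, in the gas phase, at ωB97M-V/def2-TZVP//B3LYP-D3(BJ)/def2-SVP. On that footing the calculation gives a barrier of 18.5 kcal/mol in electronic energy above the separated molecules at ωB97M-V/def2-TZVP//B3LYP-D3(BJ)/def2-SVP in the gas phase. What does it cost to bend each partner into shape? The electronic distortion energy of partner B at B3LYP-D3(BJ)/def2-SVP in the gas phase, 9.3 kcal/mol, is smaller than that of partner A, 23.5 kcal/mol. The 23.5 kcal/mol of electronic energy to distort partner A, the 9.3 kcal/mol of electronic energy to distort partner B and the electronic interaction energy of -20.5 kcal/mol between them add up to the barrier of 12.3 kcal/mol in electronic energy above the separated molecules at B3LYP-D3(BJ)/def2-SVP in the gas phase. Which pair of frontier orbitals lies closer in energy? The gap from the HOMO of partner A to the LUMO of partner B at B3LYP-D3(BJ)/def2-SVP, 6.2 eV, is larger than the gap from the HOMO of partner B to the LUMO of partner A at B3LYP-D3(BJ)/def2-SVP, 4.9 eV. Where does the step end? The step closes with a -52.7 kcal/mol reaction energy in electronic energy between the separate, relaxed molecules of the two sides at ωB97M-V/def2-TZVP//B3LYP-D3(BJ)/def2-SVP in the gas phase.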